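`C[C:6](C)=[N+:7]=[N-:1].C[C:9]#[C:2]C1CCC1`

Two bonds have to be made, C6-C9 and N1-C2, in this reaction: `C[C:6](C)=[N+:7]=[N-:1].C[C:9]#[C:2]C1CCC1>>C[C:6]1(C)[N:7]=[N:1][C:2](C2CCC2)=[C:9]1C`. Nothing is drawn as breaking outright. C6-N7 drops to a single bond. C9-C2 goes from the triple bond of the reactant to the double bond of the product. The new ring of the product has five atoms: C6, N7, N1, C2 and C9. The four-membered ring stays on C2, a methyl group stays on C9, and two methyl groups stay on C6.

The step drawn here, read from left to right, is a 1,3-dipolar cycloaddition of a diazo compound to an alkyne.

Now I turn to the saddle point. There the reacting atoms form a ring of five atoms. It and the minima on both sides were optimised at B3LYP-D3(BJ)/def2-SVP in the gas phase. Every other level is a single point on those geometries. I have three open questions. How high is the barrier at each level? What reaction energy does each level give? How far does each barrier lie from the one at the geometry's own level?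

I fix my terms: here the level is B3LYP-D3(BJ)/def2-SVP in the gas phase, energies are told in electronic energy and a barrier is measured from the separated molecules, save where something else is named. For the geometry's own level I have a barrier of 12.3 kcal/mol in electronic energy above the separated molecules at B3LYP-D3(BJ)/def2-SVP in the gas phase. I start with the level that keeps this basis set, and it gives a barrier of 21.0 kcal/mol in electronic energy above the separated molecules at B3LYP/def2-SVP//B3LYP-D3(BJ)/def2-SVP in the gas phase. Then I change the basis set and write down a barrier of 19.6 kcal/mol in electronic energy above the separated molecules at B3LYP/6-31G(d)//B3LYP-D3(BJ)/def2-SVP in the gas phase. On that basis set I change to a different functional, and here I get a barrier of 14.1 kcal/mol in electronic energy above the separated molecules at M06-2X/6-31G(d)//B3LYP-D3(BJ)/def2-SVP in the gas phase. I return to the basis set of the geometry for the last level, with a barrier of 15.4 kcal/mol in electronic energy above the separated molecules at ωB97X-D/def2-SVP//B3LYP-D3(BJ)/def2-SVP in the gas phase.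

Now the other end of the step: the product `CC1=C(C2CCC2)N=NC1(C)C` against the reactants `CC(C)=[N+]=[N-]` and `CC#CC1CCC1`. I keep the order of levels. The geometry's own level yields a -56.4 kcal/mol reaction energy in electronic energy between the separate, relaxed molecules of the two sides at B3LYP-D3(BJ)/def2-SVP in the gas phase. Next on my list stands a -47.2 kcal/mol reaction energy in electronic energy between the separate, relaxed molecules of the two sides at B3LYP/def2-SVP//B3LYP-D3(BJ)/def2-SVP in the gas phase. The change of basis set brings a -50.3 kcal/mol reaction energy in electronic energy between the separate, relaxed molecules of the two sides at B3LYP/6-31G(d)//B3LYP-D3(BJ)/def2-SVP in the gas phase. The change of functional brings a -62.1 kcal/mol reaction energy in electronic energy between the separate, relaxed molecules of the two sides at M06-2X/6-31G(d)//B3LYP-D3(BJ)/def2-SVP in the gas phase. My last entry here is a -62.8 kcal/mol reaction energy in electronic energy between the separate, relaxed molecules of the two sides at ωB97X-D/def2-SVP//B3LYP-D3(BJ)/def2-SVP in the gas phase.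

Last question: each barrier against the geometry's own level, in the order I have used. I begin with the level on the geometry's basis set. In electronic energy in the gas phase, the change from B3LYP-D3(BJ)/def2-SVP to B3LYP/def2-SVP//B3LYP-D3(BJ)/def2-SVP raises the barrier, counted from the separated molecules, by 8.7 kcal/mol. I take the change of basis set next. In electronic energy in the gas phase, the change from B3LYP-D3(BJ)/def2-SVP to B3LYP/6-31G(d)//B3LYP-D3(BJ)/def2-SVP raises the barrier, counted from the separated molecules, by 7.3 kcal/mol (this shift includes the effect of dropping the dispersion correction). Then comes the change of functional. In electronic energy in the gas phase, the change from B3LYP-D3(BJ)/def2-SVP to M06-2X/6-31G(d)//B3LYP-D3(BJ)/def2-SVP raises the barrier, counted from the separated molecules, by 1.8 kcal/mol. One level remains. In electronic energy in the gas phase, the change from B3LYP-D3(BJ)/def2-SVP to ωB97X-D/def2-SVP//B3LYP-D3(BJ)/def2-SVP raises the barrier, counted from the separated molecules, by 3.1 kcal/mol.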